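`C[B:8](C)[CH2:2]/[CH:3]=[CH:5]\c1ccccc1`

Start with what is drawn. Boron B8 carries two methyl groups, and its third bond goes to the methylene carbon C2. C2 is joined to C3, and C3 is double-bonded to C5. C5 carries one hydrogen and a phenyl ring, so the chain of three carbons has boron at one end and the aromatic six-membered ring at the other. The drawing places the phenyl ring and the C2 methylene on the same side of the double bond. No formal charge appears anywhere in the structure.

The step as drawn is `C[B:8](C)[CH2:2]/[CH:3]=[CH:5]\c1ccccc1>>C[B:8](C)[C@H:5](c1ccccc1)[CH:3]=[CH2:2]`.

Set the two sides next to each other and the change can be read off. Boron has gone from one end of the three-carbon chain to the other, and the double bond has shifted along the same chain. B8-C5 forms. B8-C2 breaks. C2-C3 rises to a double bond, and C3-C5 drops to a single bond. That makes one bond formed, one bond broken and two bonds changing order, all in the same step. The two methyl groups stay on boron, and boron has three bonds on both sides. The phenyl ring stays on C5. In the reactant the double bond is attached directly to that ring, whereas in the product C5 stands between the ring and the double bond. C2 ends up as the outer carbon of a vinyl group, with two hydrogens. C5 now holds four different groups: boron, phenyl, vinyl and hydrogen. The product is drawn with one defined configuration at that centre.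

How high is the pass for carrying B8 from C2 to C5?

Each number in a solvent rests on single points at the gas-phase geometries, in electronic energy at B3LYP-D3(BJ)/def2-SVP, and is set against the gas phase; the barrier is counted from the minimum at the reactant end of the path; up to 0.5 kcal/mol counts as about the same.

For this boron shift the calculation finds a barrier of 16.1 kcal/mol in the gas phase.

In acetonitrile the conductor-like model lowers the barrier by 0.6 kcal/mol and SMD lowers it by 0.8 kcal/mol.

In toluene the conductor-like model lowers the barrier by 0.3 kcal/mol and SMD lowers it by 0.3 kcal/mol: both count as about the same as in the gas phase.

Acetonitrile and toluene leave the barrier about where the other does, 0.3 kcal/mol apart, both in the conductor-like model.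

The charges are IAO charges.

The labelled atoms are boron B8 and the three chain carbons C2, C3 and C5: at these atoms B8-C5 forms, B8-C2 breaks, C2-C3 rises to a double bond and C3-C5 drops to a single bond.

At the transition state the labelled atoms bear 0.25 e less charge, signs aside, than at the reactant end of the path.

Take 100 steps computed alike whose labelled atoms bear over 0.10 e less charge, signs aside, at the transition state: acetonitrile in the conductor-like model lowers the barrier in 31 of them, leaves it about the same in 35 and raises it in 34; this step is among the 31 with the lower barrier; in SMD acetonitrile lowers this step's barrier.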